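I start with the drawing. One partner is `CN(C)C(=O)[C:8]1=[CH:6]CCC1`. I read a ring of five carbons with one double bond, C6-C8. C8 carries the dimethylcarbamoyl group directly. C6 carries a single hydrogen. The other partner is `[N-:3]=[N+:4]=[O:9]`. It is a chain of three atoms, with N4 in the middle and N3 and O9 at the ends. Those two ends must bond to the two alkene carbons. I see two ways to pair them.

The dimethylcarbamoyl-bearing carbon at nitrogen path is drawn as `[N-:3]=[N+:4]=[O:9].CN(C)C(=O)[C:8]1=[CH:6]CCC1>>CN(C)C(=O)[C@:8]12CCC[C@H:6]1[O:9][N:4]=[N:3]2`. Here O9-C6 forms and N3-C8 forms. The dimethylcarbamoyl-bearing carbon at oxygen path is drawn as `[N-:3]=[N+:4]=[O:9].CN(C)C(=O)[C:8]1=[CH:6]CCC1>>CN(C)C(=O)[C@:8]12CCC[C@H:6]1[N:3]=[N:4][O:9]2`. Here O9-C8 forms and N3-C6 forms. On both paths C6-C8 and N4-O9 drop to single bonds. Either way a new ring of five atoms closes, holding C6, C8, N3, N4 and O9. Both transition states are s-cis: the carbonyl oxygen stands on the same side of its bond to C8 as the double bond.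

Which pairing should have the lower barrier? The forecaster reasoned that N3 would act as the nucleophilic end of the chain and O9 as the electron-poor end, which is probably mistaken: in nitrous oxide the oxygen is the more electron-rich end and the terminal nitrogen the electrophilic one. It reasoned that the amide on C8 would leave C6 as the carbon a nucleophile prefers. From those premises the forecaster argued that the natural pairing would be N3 to C6 and O9 to C8. It thought that the amide would delocalise the negative charge building at C8. It judged that the smaller oxygen end would slot against C8 more easily than the nitrogen end. The forecaster expected that the dimethylcarbamoyl-bearing carbon at oxygen path would have the lower barrier.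

Now the barriers. Unless something else is named, barriers are counted from the separated molecules and given in electronic energy, in the gas phase, at ωB97M-V/def2-TZVP//B3LYP-D3(BJ)/def2-SVP. The blind forecast that the dimethylcarbamoyl-bearing carbon at oxygen path would have the lower barrier does not hold: the barrier in electronic energy above the separated molecules at ωB97M-V/def2-TZVP//B3LYP-D3(BJ)/def2-SVP in the gas phase on the dimethylcarbamoyl-bearing carbon at nitrogen path, 27.4 kcal/mol, and that on the dimethylcarbamoyl-bearing carbon at oxygen path, 27.8 kcal/mol, are about the same.

I follow each path to its saddle point. By bond order is meant the Wiberg bond order in the IAO basis, by charge the IAO charge, at B3LYP-D3(BJ)/def2-SVP. I begin with the two new bonds of the nitrogen path. O9-C6 has covered 35% of the way to its product bond order at the transition state of the dimethylcarbamoyl-bearing carbon at nitrogen path, and N3-C8 has covered 39% of the way to its product bond order. I do the same for the oxygen path. O9-C8 has covered 29% of the way to its product bond order at the transition state of the dimethylcarbamoyl-bearing carbon at oxygen path, and N3-C6 has covered 44% of the way to its product bond order.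

I set the two barriers side by side. The barrier in electronic energy above the separated molecules at ωB97M-V/def2-TZVP//B3LYP-D3(BJ)/def2-SVP in the gas phase of the dimethylcarbamoyl-bearing carbon at oxygen path and that of the dimethylcarbamoyl-bearing carbon at nitrogen path lie 0.4 kcal/mol apart, which counts as about the same. That brings me to the verdict on the pair. The dimethylcarbamoyl-bearing carbon at nitrogen path and the dimethylcarbamoyl-bearing carbon at oxygen path lie too close to name a winner.

What sets the two saddle points apart? I take the bonds of the second path again: at the transition state of the dimethylcarbamoyl-bearing carbon at oxygen path, N3-C6 is further along than O9-C8. On where the saddle points stand along their paths, the transition state is early in both paths.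

Next I look at the charges, O9 to begin with. The charge on O9 at the transition state of the dimethylcarbamoyl-bearing carbon at oxygen path, -0.32 e, is more negative than that at the transition state of the dimethylcarbamoyl-bearing carbon at nitrogen path, -0.29 e. At the other end of the chain, the calculation has -0.18 e on N3 at the transition state of the dimethylcarbamoyl-bearing carbon at nitrogen path and -0.16 e on N3 at the transition state of the dimethylcarbamoyl-bearing carbon at oxygen path.

Now the products. The reaction energy in electronic energy between the separate, relaxed molecules of the two sides at ωB97M-V/def2-TZVP//B3LYP-D3(BJ)/def2-SVP in the gas phase on the dimethylcarbamoyl-bearing carbon at nitrogen path, -15.9 kcal/mol, and that on the dimethylcarbamoyl-bearing carbon at oxygen path, -16.6 kcal/mol, are about the same.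

One comparison remains for me to check. The barrier in electronic energy above the separated molecules at B3LYP-D3(BJ)/def2-SVP in the gas phase on the dimethylcarbamoyl-bearing carbon at nitrogen path, 21.7 kcal/mol, and that on the dimethylcarbamoyl-bearing carbon at oxygen path, 21.7 kcal/mol, are about the same.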